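For `C[C@@H:3]1[C:9](=O)[CH:6]=[C:1]1c1ccccc1>>C/[CH:3]=[C:1](\c1ccccc1)[CH:6]=[C:9]=O`, there is one bond to break and none to make: C9-C3 breaks. The starting material is a ketone in a four-membered carbon ring that holds one double bond. C9 is the carbonyl carbon of that ring, and C6 beside it carries a hydrogen and shares the ring double bond with C1. C1 carries the phenyl group. C3 closes the ring between C1 and C9 and carries a methyl group and a hydrogen; it is the stereocentre of the molecule. The methyl group stands on one end of the bond that breaks, and the carbonyl carbon is the other end. With the ring open, C1-C3 rises to a double bond, C6-C1 drops to a single bond and C9-C6 rises to a double bond. C9 now stands between C6 and the oxygen with a double bond to each, the central carbon of a ketene at the end of an open chain. The stereocentre at C3 is gone.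

Of this reaction's class 41 reactions are computed by us and summarised on a card (the numbers of one class's reactions, counted together); each is, as drawn, an electrocyclic ring opening of a cyclobutenone to a vinylketene; without exception they start from a 4-methylcyclobutenone with a group at position 3; for each the path counted is the one that forms the new stereogenic double bond in the (Z) form. Measured from the minimum at the reactant end of the path, every barrier here is an electronic energy at ωB97M-V/def2-TZVP//B3LYP-D3(BJ)/def2-SVP in the gas phase. The card's barriers: median 27.9 kcal/mol; eight in ten from 27.0 kcal/mol to 31.3 kcal/mol. As an estimate for a member left out, the median of the others has a mean absolute error of 1.0 kcal/mol; for 83% of the members it lies within two kcal/mol. The estimate for this reaction is 27.9 kcal/mol: the median of the members beside it. Computed, this reaction's barrier comes to 28.0 kcal/mol. The range of eight in ten of the card's barriers has this one inside it. The estimate stands 0.1 kcal/mol too low, which is smaller than the 1.0 kcal/mol that the card errs by on the mean. At the saddle point, in eight of ten of the card's reactions C9-C3 measures between 2.08 Å and 2.12 Å; the card's estimate is 2.09 Å, the calculated length 2.10 Å.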